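What exactly changes between the two sides of this step, atom by atom?

Let us take it patiently, starting with the groups as drawn: in `CC(C)(C)[C:5]1=[C:4](c2ccco2)[C:2](=[O:6])[C:9](=[O:1])[O:7]1>>CC(C)(C)[C:5]([C:4](c1ccco1)=[C:2]=[O:6])=[O:7].[C-:9]#[O+:1]`, a tert-butyl group sits on C5, and a furan ring sits on C4, bound through the furan carbon next to the furan oxygen. The step drawn here, read from left to right, is a loss of carbon monoxide from a furan-2,3-dione to an alpha-oxoketene.

Now read the left-hand molecule. Its dione ring has five members, one of them an oxygen. Going round that ring, O7 is bound to C5, and C5 carries a double bond to C4. C4 is bound to C2, a ketone carbon with O6 on it. C9 is the carbonyl carbon of a ring ester, with O1 on it and with bonds to C2 and to O7.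

On the right stand two molecules. One is carbon monoxide, built from C9 and O1, with a formal minus charge on C9 and a formal plus charge on O1. The other is an open chain in which C5 is a ketone carbon bearing the tert-butyl group, while C4, C2 and O6 make up the ketene unit, with C2 in the middle.

Two bonds are gone: O7-C9 breaks, and C9-C2 breaks. No bond on the right joins a pair of atoms that was apart on the left. O7-C5 rises to a double bond, C2-C4 rises to a double bond, C9-O1 rises to a triple bond, and C4-C5 drops to a single bond.

By reaction energy is meant the difference between the separate, relaxed molecules of the two sides; the comparison is of electronic energies in the gas phase; the geometries come from B3LYP-D3(BJ)/def2-SVP and stay the same at both levels. For this step the calculation gives a reaction energy of 24.6 kcal/mol at B3LYP-D3(BJ)/def2-SVP and of 16.0 kcal/mol at ωB97M-V/def2-TZVP; that is a shift of -8.6 kcal/mol. In this class, with 350 steps counted, the same change of level shifts the reaction energy by -8.0 kcal/mol in the median, by -8.7 kcal/mol to -6.3 kcal/mol in eight of ten; among those counted, this step lies inside that span. As to a further step of the class, take 8.0 kcal/mol off the value at B3LYP-D3(BJ)/def2-SVP, and the result estimates that step's reaction energy at ωB97M-V/def2-TZVP, give or take 1.7 kcal/mol, that span's farthest reach from its median; that margin is on the change of level alone. Worked on this step, 24.6 kcal/mol less 8.0 kcal/mol makes 16.6 kcal/mol; the calculation at ωB97M-V/def2-TZVP has 16.0 kcal/mol; the difference, 0.6 kcal/mol, is inside the margin.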